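The step as drawn: `C[N+:1](=[CH2:7])[CH-:10]/[CH:8]=[CH:3]\[CH3:6]>>C[N:1]([CH3:7])/[CH:10]=[CH:8]\[CH:3]=[CH2:6]`. As drawn, from left to right, this step is a [1,6] shift of hydrogen from a methyl group, cis to the dipole on the far carbon of the vinyl group, to the methylene end of a vinyl azomethine ylide, giving an N-methyl-1-aminodiene. The bond to make is H6-C7 and the bond to break is H6-C6: H6 passes from C6 to C7. On the left stands the vinyl azomethine ylide. Its N1 carries a formal plus charge, a methyl group, a double bond to the methylene carbon C7 and a single bond to C10, which carries the formal minus charge and one hydrogen. C10 is joined to C8, C8 is double-bonded to C3, and C3 holds the methyl carbon C6. On the right stands the neutral aminodiene. There N1 has no formal charge and carries C10 and two methyl groups, one of them built on C7. N1-C7 drops to a single bond. C8-C10 rises to a double bond, C3-C8 drops to a single bond, and C6-C3 rises to a double bond, with C6 now a methylene end.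

By reaction energy is meant the difference between the reactant and the product, each at its lowest located minimum; the energies are electronic, in the gas phase; the two levels differ in how the energy is computed, not in the structures: the geometries are those of B3LYP-D3(BJ)/def2-SVP. From M06-2X/def2-TZVP to ωB97M-V/def2-TZVP this step's reaction energy goes from -23.8 kcal/mol to -25.3 kcal/mol, a shift of -1.5 kcal/mol. Within the class, over 127 counted steps, shifts run from -2.6 kcal/mol to -1.0 kcal/mol in eight cases of ten, with a median of -1.7 kcal/mol; this step, one of those counted, lies inside that span. On a further step of the class, the estimate of the reaction energy at ωB97M-V/def2-TZVP is the value at M06-2X/def2-TZVP less 1.7 kcal/mol, give or take 0.9 kcal/mol, as far as that span reaches from the median; the margin is on the shift between the two levels alone, not on how accurate either level is; in this class the margin exceeds half of the median shift (0.9 kcal/mol against 1.7 kcal/mol): eight of ten counted steps shift the same way, by anything from -2.6 kcal/mol to -1.0 kcal/mol, so the rule gives the direction rather than the size. For this step the rule yields -23.8 kcal/mol less 1.7 kcal/mol, that is -25.5 kcal/mol; the calculation at ωB97M-V/def2-TZVP has -25.3 kcal/mol; the two values lie 0.2 kcal/mol apart, inside the margin; without the median shift the two values lie 1.5 kcal/mol apart.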